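`C[C@H:9]1[CH:4]=[C:7](C2CCC2)[CH2:5][S:2]1(=O)=O>>C/[CH:9]=[CH:4]/[C:7](C1CCC1)=[CH2:5].O=[S:2]=O`

`C[C@H:9]1[CH:4]=[C:7](OC(F)(F)F)[CH2:5][S:2]1(=O)=O>>C/[CH:9]=[CH:4]/[C:7](OC(F)(F)F)=[CH2:5].O=[S:2]=O`

The two reactions shown share their class: either one, taken from left to right as drawn, is a cheletropic loss of sulfur dioxide from a 3-sulfolene to a diene.

The cyclobutyl member and the trifluoromethoxy member share one five-membered ring on the left-hand side, which holds a sulfur atom bearing two oxygens and a carbon bearing a methyl group. Around that ring, S2 is bonded to C9 and to C5, C9 to C4, C4 to C7 by a double bond, and C7 to C5. On the right-hand side of each reaction stand two molecules: an open-chain diene, and sulfur dioxide, which holds S2 and its two oxygens. The bonds C9-S2 and C5-S2 are gone on that side. C9-C4 rises to a double bond, C7-C5 rises to a double bond, and C4-C7 drops to a single bond, so the diene runs through C9, C4 and C7 to a methylene end at C5. The one group that is changed sits on C7: in the cyclobutyl member it is a cyclobutyl ring joined through one of its carbons, in the trifluoromethoxy member a trifluoromethoxy group joined through its oxygen. C7 is itself an atom whose bonds change, those to C4 and C5, and it bears the group on both sides.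

Reaction energies are ranked with their signs, the more negative being the lower, and not ranked at 1.0 kcal/mol or less apart; neither the kind of energy nor the medium changes: each number is an electronic reaction energy in the gas phase; either member's reaction energy is a difference between the separate, relaxed molecules of the two sides: right-hand side less left-hand side; the structures of reactants and products were optimised once, at B3LYP-D3(BJ)/def2-SVP, and both levels use them. The cyclobutyl member has a reaction energy of 10.0 kcal/mol at B3LYP-D3(BJ)/def2-SVP, the trifluoromethoxy member one of 4.8 kcal/mol; the trifluoromethoxy member's reaction energy is the lower of the two, by 5.2 kcal/mol. Taken at B3LYP-D3(BJ)/def2-TZVP, the reaction energy is 14.1 kcal/mol in the cyclobutyl member's case and 9.3 kcal/mol in the trifluoromethoxy member's; the difference comes to 4.8 kcal/mol, and the lower value belongs to the trifluoromethoxy member. On paper, the trifluoromethoxy member's reaction forwards and the cyclobutyl member's backwards add up to an exchange, whose energy is the trifluoromethoxy member's reaction energy less the cyclobutyl member's. From B3LYP-D3(BJ)/def2-SVP to B3LYP-D3(BJ)/def2-TZVP, +4.1 kcal/mol is the shift of the cyclobutyl member's reaction energy and +4.5 kcal/mol that of the trifluoromethoxy member's; the difference between the two changes by 0.4 kcal/mol, from -5.2 kcal/mol to -4.8 kcal/mol. The count for this class covers 397 pairs built from 293 reactions: a reaction energy shifts by 4.3 kcal/mol in the median, a difference by 0.5 kcal/mol (sizes only); eight in ten differences change by 1.1 kcal/mol at most; a lower member is named at B3LYP-D3(BJ)/def2-SVP in 300 pairs; at B3LYP-D3(BJ)/def2-TZVP that member stays lower in 274, gives way in none, and the call is too close in 26; this pair was itself counted. If the pair is a new one of this class, no correction is applied: the difference at B3LYP-D3(BJ)/def2-SVP is taken over at B3LYP-D3(BJ)/def2-TZVP, and eight times out of ten that misses by 1.1 kcal/mol or less; of the 300 ranked pairs the ranking survives in 274; single reaction energies are shifted at least twice as much, 4.3 kcal/mol against 0.5 kcal/mol in the median; agreement between the two settings is counted; the accuracy of either level is a separate matter. In this pair the difference changes by 0.4 kcal/mol, within the rule's 1.1 kcal/mol; the ranking is the same both times: the trifluoromethoxy member lies lower at B3LYP-D3(BJ)/def2-SVP and at B3LYP-D3(BJ)/def2-TZVP.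

How often such an estimate holds was counted on some computed cases of the class; for further cases it may hold less often.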